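In `C/[CH:2]=[N+:9](/C)[O-:3].C/[N:7]=[CH:8]/CC(F)F>>C[C@H:2]1[N:9](C)[O:3][C@H:8](CC(F)F)[N:7]1C`, the bonds to be made are C2-N7 and O3-C8, and the double bonds C2-N9 and N7-C8 each drop to a single bond. As drawn, from left to right, this step is a 1,3-dipolar cycloaddition of a nitrone to an imine. The nitrone is the left-hand molecule: C2 carries a methyl group and one hydrogen, N9 carries a methyl group and O3, and the formal charges are positive on N9 and negative on O3. The imine is the other reactant: N7 carries a methyl group, and C8 carries one hydrogen and a methylene group, whose neighbouring carbon bears two fluorines and one hydrogen. The product is one neutral molecule with a saturated ring of five atoms, running C2, N9, O3, C8, N7 and back to C2. Each new bond joins an atom of the nitrone to an atom of the imine, carbon to nitrogen at C2-N7 and oxygen to carbon at O3-C8. In the product, N9 has three single bonds, to C2, O3 and its methyl group, and O3 has N9 and C8 as its two neighbours. C2 and C8 are stereocentres there, each with its configuration given in the drawing.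

The comparison is of electronic energies in the gas phase; one set of geometries, optimised at B3LYP-D3(BJ)/def2-SVP, serves both levels; a reaction energy is the difference between the separate, relaxed molecules of the two sides. At B3LYP/def2-SVP this step's reaction energy is -13.7 kcal/mol; at B3LYP-D3(BJ)/def2-SVP it is -22.1 kcal/mol; that is a shift of -8.4 kcal/mol. Over 73 counted steps of this class, the shift has a median of -7.5 kcal/mol, eight of ten from -8.5 kcal/mol to -6.2 kcal/mol; this step is among those counted and lies inside that span. As to a further step of the class, the reaction energy at B3LYP-D3(BJ)/def2-SVP is estimated as the one at B3LYP/def2-SVP less 7.5 kcal/mol, give or take 1.3 kcal/mol, that span's farthest reach from its median; the margin tells how well the one level can stand in for the other in this class, not how accurate either is. Worked on this step, -13.7 kcal/mol less 7.5 kcal/mol makes -21.2 kcal/mol; the calculation at B3LYP-D3(BJ)/def2-SVP has -22.1 kcal/mol, a gap of 0.9 kcal/mol, inside the margin.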